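You asked me which end of the azide bonds to which carbon of the alkyne, and how high each barrier comes out.

Let us begin with the drawings, as you would at your desk. The azide is `C[N:7]=[N+:2]=[N-:4]`. A methyl group sits on N7, N2 in the middle of the chain carries the formal plus charge, and N4 at the other end carries the formal minus charge and has no substituent at all. The alkyne is `c1cc([C:1]#[CH:6])ccn1`. C6 is the alkyne carbon that bears a hydrogen, and C1 is the alkyne carbon that bears the pyridine ring, joined through the ring position opposite the ring nitrogen. One alkyne carbon is substituted and the other is not, and the same goes for the two ends of the azide.

Both ends of the azide must find a partner. Two new bonds form in each pairing, and the pairings differ only in who meets whom. In the substituted carbon at terminal nitrogen path, N7-C6 and N4-C1 form: `C[N:7]=[N+:2]=[N-:4].c1cc([C:1]#[CH:6])ccn1>>C[n:7]1[n:2][n:4][c:1](-c2ccncc2)[cH:6]1`. The methyl group and the pyridine ring then stand on ring atoms with C6 between them, in `C[n:7]1[cH:6][c:1](-c2ccncc2)[n:4][n:2]1`. In the substituted carbon at substituted nitrogen path, N7-C1 and N4-C6 form: `C[N:7]=[N+:2]=[N-:4].c1cc([C:1]#[CH:6])ccn1>>C[n:7]1[n:2][n:4][cH:6][c:1]1-c1ccncc1`. Here the methyl group on N7 and the pyridine ring on C1 are direct neighbours, in `Cn1nncc1-c1ccncc1`. Each product has a ring of five atoms: the three nitrogens and the two alkyne carbons. Nothing leaves, and every atom of both molecules is still there in the product.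

Before any number, here is what could be argued from the structures alone. The forecaster reasoned that the pyridine ring would pull density out of the triple bond. The forecaster reasoned that C6 would be the more electrophilic alkyne carbon. C1 was thought to be buffered by its conjugating ring. On the azide, the released electron density was expected to sit mainly on N7 and N4 was expected to accept density best. The forecaster argued that N7 should bond to C6 and that N4 should bond to C1. The neighbouring methyl group and pyridine ring of the other path should add a weak further cost at the transition state. The forecaster expected that the substituted carbon at terminal nitrogen path would have the lower barrier by a small gap.

Unless the sentence names something else, read every energy as electronic energy at ωB97M-V/def2-TZVP on geometries from B3LYP-D3(BJ)/def2-SVP in the gas phase and every barrier as measured from the separated molecules. On the order of the two barriers, the blind forecast that the substituted carbon at terminal nitrogen path would have the lower barrier does not hold: the barrier in electronic energy above the separated molecules at ωB97M-V/def2-TZVP//B3LYP-D3(BJ)/def2-SVP in the gas phase on the substituted carbon at substituted nitrogen path, 18.4 kcal/mol, is lower than that on the substituted carbon at terminal nitrogen path, 19.5 kcal/mol. The blind forecast of 1.5 kcal/mol for the gap by which the substituted carbon at terminal nitrogen path would lie below the other, both barriers taken in electronic energy above the separated molecules at ωB97M-V/def2-TZVP//B3LYP-D3(BJ)/def2-SVP in the gas phase, came out 2.6 kcal/mol too large.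

Now let us walk each path to its transition state, one at a time. Bond orders are Wiberg bond orders in the IAO basis, at B3LYP-D3(BJ)/def2-SVP.

Take the substituted carbon at terminal nitrogen path. Its reacting atoms form a ring of five atoms, and N7-C6 at the transition state of the substituted carbon at terminal nitrogen path, 2.12 Å, is shorter than N4-C1, 2.29 Å. In bond order, N7-C6 has covered 24% of the way to its product bond order at the transition state of the substituted carbon at terminal nitrogen path, and N4-C1 has covered 19% of the way to its product bond order. At the transition state of the substituted carbon at terminal nitrogen path, N7-C6 and N4-C1 are about equally far along.

Now the substituted carbon at substituted nitrogen path. Here N7-C1 at the transition state of the substituted carbon at substituted nitrogen path, 2.23 Å, is longer than N4-C6, 2.12 Å. In bond order, N7-C1 has covered 20% of the way to its product bond order at the transition state of the substituted carbon at substituted nitrogen path, and N4-C6 has covered 24% of the way to its product bond order. At the transition state of the substituted carbon at substituted nitrogen path, N4-C6 and N7-C1 are about equally far along. Looking at both saddle points side by side, the transition state is early in both paths.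

Now set the two paths against each other. The substituted carbon at substituted nitrogen path is favoured over the substituted carbon at terminal nitrogen path, of the paths computed. For the size of the gap, the barrier in electronic energy above the separated molecules at ωB97M-V/def2-TZVP//B3LYP-D3(BJ)/def2-SVP in the gas phase of the substituted carbon at substituted nitrogen path lies 1.1 kcal/mol below that of the substituted carbon at terminal nitrogen path.

The products differ too. The reaction energy in electronic energy between the separate, relaxed molecules of the two sides at ωB97M-V/def2-TZVP//B3LYP-D3(BJ)/def2-SVP in the gas phase on the substituted carbon at substituted nitrogen path, -74.5 kcal/mol, is higher than that on the substituted carbon at terminal nitrogen path, -77.0 kcal/mol.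

A final pair of barriers is worth setting beside these: the barrier in electronic energy above the separated molecules at B3LYP-D3(BJ)/def2-SVP in the gas phase on the substituted carbon at substituted nitrogen path, 12.8 kcal/mol, is lower than that on the substituted carbon at terminal nitrogen path, 14.2 kcal/mol.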